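`C=[C:9]1O[CH:3]=[C:5](C)[N:6]1N`

Student: If a paper quotes a barrier for this ring contraction, how far does the number depend on the level it was taken at?

Tutor: Start with the ring of atoms in which the bonds change. At the saddle point the reacting atoms C9, C3, C5 and N6 form a ring of four atoms. The reactant `C=[C:9]1O[CH:3]=[C:5](C)[N:6]1N` is a five-membered ring that holds an oxygen and a nitrogen, with a methylene group outside the ring and an amino group on the nitrogen. In the product `C=[C:9]1O[CH:3]1/[C:5](C)=[N:6]/N` the oxygen stays joined to both of its carbon neighbours, and these two carbons are now joined to each other, so a three-membered ring is drawn.

Read the changes off the two drawings. C9-C3 forms, and that closes the small ring. N6-C9 breaks, and the nitrogen is released from the old ring. N6-C5 rises to a double bond. C5-C3 drops to a single bond. The methyl group remains on C5 and the amino group remains on N6.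

One convention is needed ahead of any energy: unless something else is named, an energy here is an electronic energy at B3LYP-D3(BJ)/def2-SVP in the gas phase, and a barrier is counted from the minimum at the reactant end of the path. The saddle point and the minima on both sides were optimised at that level, and each of the other levels is a single point on those structures.

Three questions are open. What does the dispersion term do to the barrier? What does each of the two levels with another basis set do to it? And how high is the barrier at each level?

On the dispersion term, at B3LYP-D3(BJ)/def2-SVP, in electronic energy, the D3(BJ) dispersion term moves the barrier, counted from the minimum at the reactant end of the path, by 0.8 kcal/mol, which counts as about the same. Next comes a change of level: in electronic energy in the gas phase, the change from B3LYP-D3(BJ)/def2-SVP to M06-2X/def2-TZVP//B3LYP-D3(BJ)/def2-SVP raises the barrier, counted from the minimum at the reactant end of the path, by 1.1 kcal/mol. For the remaining level, in electronic energy in the gas phase, the change from B3LYP-D3(BJ)/def2-SVP to ωB97M-V/def2-TZVP//B3LYP-D3(BJ)/def2-SVP moves the barrier, counted from the minimum at the reactant end of the path, by 0.3 kcal/mol, which counts as about the same.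

Now the heights themselves, for this one saddle point. Keeping the structures of the saddle point and of the minima on both sides as B3LYP-D3(BJ)/def2-SVP gave them, the barrier in electronic energy above the minimum at the reactant end of the path in the gas phase is 77.8 kcal/mol at B3LYP-D3(BJ)/def2-SVP, 77.1 kcal/mol at B3LYP/def2-SVP, 79.0 kcal/mol at M06-2X/def2-TZVP and 78.1 kcal/mol at ωB97M-V/def2-TZVP.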